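The bonds to be made and broken in `C=C[C:5]#[N+:7][O-:1].O=C1C=C(Br)C(=O)[CH:6]=[CH:4]1>>C=C[C:5]1=[N:7][O:1][C@@H:4]2C(=O)C=C(Br)C(=O)[C@H:6]12` can be read off the labels. C5-C6 and O1-C4 are the two new bonds. C5-N7 drops from a triple to a double bond, and C6-C4 drops to a single bond. N7-O1 is drawn as a single bond on both sides of the arrow, and no drawn bond is cut outright.

The first reactant, `C=C[C:5]#[N+:7][O-:1]`, is a nitrile oxide with a vinyl group on C5, a formal positive charge on N7 and a formal negative charge on O1. C5 and O1 are the two ends of a chain of three atoms. C5 has two neighbours and O1 has one, so each end can take a further bond. The second reactant, `O=C1[CH:4]=[CH:6]C(=O)C(Br)=C1`, is a bromoquinone: a six-membered ring with two carbonyl groups opposite each other and two carbon-carbon double bonds. One of these double bonds carries the bromine. The other is C6-C4, with one hydrogen on each carbon, and this is the one that reacts as drawn. C4 and C6 each stand next to a carbonyl carbon, and the carbonyl carbon beside C6 is the one bonded to the bromine-bearing carbon. The carbon end of the chain, C5, goes to C6, and the oxygen end, O1, goes to C4.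

The two ends of the chain meet the two ends of the double bond, so a ring closes. C5, N7, O1, C4 and C6 make up the five-membered ring of the product, `C=C[C:5]1=[N:7][O:1][C@@H:4]2C(=O)C=C(Br)C(=O)[C@H:6]12`, which shares C6-C4 with the six-membered ring. In the product N7 and O1 bear no formal charge, the vinyl group still stands on C5, and the bromine-bearing double bond and both carbonyl groups are untouched. C4 and C6 now have four neighbours each and are drawn as stereocentres. All of this belongs to one step with one saddle point, at which the reacting atoms form a ring of five atoms.

No structure was relaxed in a solvent: each number there rests on single points at the gas-phase geometries and is set against the gas phase; energies are electronic, at B3LYP-D3(BJ)/def2-SVP, the barrier counted from the complex of the two partners; 0.5 kcal/mol or less counts as about the same. The calculation gives this step a barrier of 14.5 kcal/mol in the gas phase. The conductor-like model lowers the barrier by 0.3 kcal/mol in acetonitrile and lowers it by 0.1 kcal/mol in toluene: both count as about the same as in the gas phase. SMD lowers the barrier by 0.1 kcal/mol in acetonitrile and raises it by 0.4 kcal/mol in toluene: both count as about the same as in the gas phase. For each solvent the two continuum models, the conductor-like one and SMD, give barriers within 0.5 kcal/mol of each other. By charge is meant the IAO charge. The labelled atoms are, as drawn, C5, N7 and O1 of the nitrile oxide and C4 and C6 of the quinone ring: C5-C6 and O1-C4 form at them, C5-N7 drops to a double bond, C6-C4 drops to a single bond, and N7-O1 is drawn as a single bond on both sides. At the transition state the labelled atoms bear about as much charge, signs aside, as at the reactant end of the path. In every 100 steps computed alike whose labelled atoms bear about as much charge, signs aside, at the transition state, acetonitrile in the conductor-like model lowers the barrier in 47, raises it in 18 and leaves it about the same in 35: this step belongs to the 35 with about the same barrier; in SMD acetonitrile leaves this step's barrier about the same.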